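Student: In `Cl[C:5]([CH:4]=[CH2:6])=[CH2:3].Brc1ccc(C[CH:8]=[O:9])cc1>>Cl[C:5]1=[CH:4][CH2:6][O:9][C@H:8](Cc2ccc(Br)cc2)[CH2:3]1`, how high is the barrier, and how far does that number differ from one level of theory to another?

Tutor: Let us start with the bonds. C3-C8 forms and C6-O9 forms. C8-O9 drops to a single bond. C3-C5 drops to a single bond, C4-C6 drops to a single bond, and C5-C4 rises to a double bond. Now read the product: C3, C5, C4, C6, O9 and C8 make a ring of six atoms, with the chlorine on C5 and the side chain carrying the bromine-bearing benzene ring on C8.

As drawn, from left to right, this step is a hetero-Diels-Alder reaction of a diene with a heterodienophile.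

At the saddle point the reacting atoms form a ring of six atoms, and its shape is exo. That saddle point and the minima on both sides were optimised at B3LYP-D3(BJ)/def2-SVP in the gas phase. Each other level here is a single point on those structures. How high does the saddle point stand at the level of its optimisation? What do B3LYP/6-31G(d) and ωB97X-D/def2-TZVP give for it?

Unless something else is named, barriers are counted from the separated molecules and given in electronic energy, in the gas phase, at B3LYP-D3(BJ)/def2-SVP. The calculation gives a barrier of 17.2 kcal/mol at B3LYP-D3(BJ)/def2-SVP in the gas phase, in electronic energy, above the separated molecules. A single point on the same structures yields a barrier of 24.9 kcal/mol at B3LYP/6-31G(d)//B3LYP-D3(BJ)/def2-SVP in the gas phase, in electronic energy, above the separated molecules. The remaining single point yields a barrier of 23.6 kcal/mol at ωB97X-D/def2-TZVP//B3LYP-D3(BJ)/def2-SVP in the gas phase, in electronic energy, above the separated molecules.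

Now the reaction energies, taken in the same order of levels. For the level of the optimisation, the step has a -29.7 kcal/mol reaction energy at B3LYP-D3(BJ)/def2-SVP in the gas phase, in electronic energy, between the separate, relaxed molecules of the two sides. Next comes a -23.6 kcal/mol reaction energy at B3LYP/6-31G(d)//B3LYP-D3(BJ)/def2-SVP in the gas phase, in electronic energy, between the separate, relaxed molecules of the two sides. The third entry is a -29.3 kcal/mol reaction energy at ωB97X-D/def2-TZVP//B3LYP-D3(BJ)/def2-SVP in the gas phase, in electronic energy, between the separate, relaxed molecules of the two sides.

What separates the barriers, level by level? Take each single point in turn and set it against the level of the optimisation. With B3LYP-D3(BJ)/def2-SVP as the reference, B3LYP/6-31G(d)//B3LYP-D3(BJ)/def2-SVP gives a barrier, counted from the separated molecules, that is 7.7 kcal/mol higher, in electronic energy in the gas phase. For the other single point, with B3LYP-D3(BJ)/def2-SVP as the reference, ωB97X-D/def2-TZVP//B3LYP-D3(BJ)/def2-SVP gives a barrier, counted from the separated molecules, that is 6.4 kcal/mol higher, in electronic energy in the gas phase.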